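The ring in which the bonds change belongs to the reaction `C[N:5]=[N+:6]=[N-:4].CC(=O)O[CH:8]=[C:2](C)C>>CC(=O)O[C@@H:8]1[N:5](C)[N:6]=[N:4][C:2]1(C)C`: at the saddle point the reacting atoms N5, N6, N4, C2 and C8 form a ring of five atoms. Three of these atoms are the nitrogen chain of methyl azide, `C[N:5]=[N+:6]=[N-:4]`. N5 carries the methyl group and is drawn with a double bond to N6, the central nitrogen with the formal positive charge. N4 stands at the other end of the chain and bears the formal negative charge. The remaining two atoms are the alkene carbons of the second partner, `CC(=O)O[CH:8]=[C:2](C)C`. C8 carries one hydrogen and the single-bonded oxygen of the acetate group. C2 carries two methyl groups and no hydrogen. Each end of the nitrogen chain takes one alkene carbon, and the labels say which: N5 is joined to C8, and N4 is joined to C2. The chain and the alkene are thus linked at both ends in the same step, and the product is `CC(=O)O[C@@H:8]1[N:5](C)[N:6]=[N:4][C:2]1(C)C`. The drawn product holds a ring of five atoms, three nitrogens in a row and two carbons. Its methyl-bearing nitrogen is bonded to the carbon with the acetate group, and its other ring nitrogen is bonded to the carbon with the two methyl groups. The drawing of the product carries no formal charges. The acetate group and the three methyl groups come through with their own bonds untouched, and the carbon with the acetate group is a stereocentre as drawn. No structure was relaxed in a solvent: each number there rests on single points at the gas-phase geometries and is set against the gas phase; energies are electronic, at B3LYP-D3(BJ)/def2-SVP, the barrier counted from the complex of the two partners; 0.5 kcal/mol or less counts as about the same. For this step the calculation gives a barrier of 22.1 kcal/mol in the gas phase. For acetonitrile, the conductor-like model raises the barrier by 0.2 kcal/mol; SMD lowers it by 0.4 kcal/mol: both count as about the same as in the gas phase. For toluene, the conductor-like model raises the barrier by 0.1 kcal/mol; SMD lowers it by 0.5 kcal/mol: both count as about the same as in the gas phase. In the conductor-like model the barrier comes out about the same in acetonitrile and in toluene: 0.1 kcal/mol apart. The charges are IAO charges. The labelled atoms are the azide nitrogens N5, N6 and N4 and the alkene carbons C8 and C2: at them N5-C8 and N4-C2 form, N5-N6 and C8-C2 each drop to a single bond, and N6-N4 stands as a double bond in both drawings. At the transition state the labelled atoms bear 0.19 e less charge, signs aside, than at the reactant end of the path. In every 100 steps computed alike whose labelled atoms bear over 0.10 e less charge, signs aside, at the transition state, acetonitrile in the conductor-like model lowers the barrier in 31, raises it in 33 and leaves it about the same in 36: this step belongs to the 36 with about the same barrier; in SMD acetonitrile leaves this step's barrier about the same.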